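Here is the step, as drawn: `[C:2](/[CH:7]=[CH:1]/c1sc(C)cc1)(=O)c1c(OC)cc(N)cc1.COC(C[S-:5])=O>>COc1cc(ccc1/[C:2](=[CH:7]\[C@H:1]([S:5]CC(=O)OC)c1sc(cc1)C)[O-])N`. The forecaster's first thought would be of a sulfur anion attacking C1 and of charge coming to rest on oxygen. As drawn, the step is a conjugate addition of a thiolate to an unsaturated carbonyl compound. The forecaster was given the structures, the changing bonds, the method and what was asked, and no number.

I read the drawing myself before anything else. In the substrate, C1 carries the methylthienyl ring and C7 joins it to C2, the carbonyl carbon. S5 carries the negative charge in the thioglycolate thiolate. In the product, C1-S5 is a new bond, C7-C1 turns into a single bond, C2-C7 becomes double, the carbonyl double bond at C2 becomes single, and the negative charge stands on oxygen. I fix that reading and move on.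

Now I take up the forecaster's reasoning on the barrier. The forecaster pictured an ion held to a neutral molecule in the gas phase. It reasoned that the barrier would be the cost of leaving that contact and of localising charge in the acceptor. It thought the amino and methoxy groups on the aryl ring would push density into the carbonyl. It assumed the methylthienyl ring would lose its conjugation with the double bond. The forecaster judged that the ester group would leave the thiolate a weaker donor. The forecaster concluded that these effects should raise the barrier.

Then the distance. It reasoned that sulfur would bond at long range. It expected the forming C1-S5 bond to stay stretched at the transition state.

I turn to the calculation now, one item at a time. For the energies, barriers count from the complex of the two partners, as gas-phase electronic energy. The geometries and energies were taken from the neural network potential OrbMol v2. The potential approximates ωB97M-V/def2-TZVPD. Geometries and energies both include a correction from a small network taught on related steps at the potential's target DFT level.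

How high is the climb? The step has a barrier of 2.3 kcal/mol. The blind guess of 9.0 kcal/mol for the barrier lies 6.7 kcal/mol over the calculated value. One arrangement and conformer of the partners was followed, and a lower one may exist.

What of the balance of the step? It comes out with a -3.5 kcal/mol reaction energy from one end of the path to the other.

Next I go to the bonds. Wiberg bond orders and charges were computed with GFN2-xTB. The saddle point shows a bond order of 0.33 for C1-S5 in the transition structure, a bond order of 1.48 for C7-C1 and a bond order of 1.22 for C2-C7.

I want the distance now, and I take the product for reference. The optimised structure has a C1-S5 distance of 1.90 Å at the product end. The saddle point itself has C1-S5 measuring 2.46 Å at the saddle point. The forecast of 2.40 Å for C1-S5 is 0.06 Å shorter than the calculated value. In one direction, forward or back, the barrier is near the method's error. The saddle point lies below the separated partners.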